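In `C=[C:2]([CH:7]=[CH2:8])[C:4]1([NH2:1])CN1>>C=[C:2]=[CH:7][CH3:8].[H]/[N:1]=[C:4]1/CN1`, C8-H1 forms. N1-H1 breaks, and C4-C2 breaks. In this step, as in every member of its class, a carbon-hydrogen bond forms, a carbon-carbon bond breaks, a hydrogen-nitrogen bond breaks, a carbon-carbon single bond becomes a double bond, a carbon-nitrogen single bond becomes a double bond and a carbon-carbon double bond becomes a single bond; the members are steps that start from one molecule, all from two public data sets and recomputed here. The class takes in which changing bonds share an atom and leaves out all else in a structure; in size the members go up to 10 non-hydrogen atoms. The reactant `[CH2:8]=[CH:7][C:2](=C)[C:4]1([NH2:1])CN1` is one molecule of two parts joined by C4-C2. One part is a conjugated diene: C2 bears a terminal methylene group by a double bond and is single-bonded to C7, and C7 carries a double bond to the methylene end C8. The other part is an aziridine, a three-membered ring of C4, a methylene carbon and a ring nitrogen that carries one hydrogen. C4 has no hydrogen: beyond its two ring bonds it bears C2 and the amino nitrogen N1, and H1 is one of the two hydrogens on N1. At the saddle point the reacting atoms H1, N1, C4, C2, C7 and C8 form a ring of six atoms. C7-C2 rises to a double bond, C7-C8 drops to a single bond, and C4-N1 rises to a double bond. Two molecules result. The hydrocarbon `C=[C:2]=[CH:7][CH3:8]` is methylallene, with C2 now the central carbon of two cumulated double bonds and C8 a methyl carbon. The other product, `[H]/[N:1]=[C:4]1/CN1`, is an imine of the aziridine, in which N1 bears one hydrogen. Geometries from B3LYP-D3(BJ)/def2-SVP; on them electronic energies in the gas phase, barriers from the minimum at the reactant end of the path. -0.1 kcal/mol: by so much this step's barrier moves from B3LYP/def2-SVP, 67.4 kcal/mol, to B3LYP-D3(BJ)/def2-SVP, 67.3 kcal/mol. For that change the class's median is -0.8 kcal/mol over 62 steps computed alike; eight of ten lie between -1.5 kcal/mol and -0.2 kcal/mol; this step lies over the upper end of that span. In eight of ten or more of these steps the class's median, added to the barrier at B3LYP/def2-SVP, gave the barrier at B3LYP-D3(BJ)/def2-SVP to within 0.7 kcal/mol: on a next step of the class computed alike allow for that much. If nothing is added, this step's barrier at B3LYP/def2-SVP is 0.1 kcal/mol off the one at B3LYP-D3(BJ)/def2-SVP; once the median is added the distance is 0.7 kcal/mol (the sum: 66.6 kcal/mol): within the allowance; on this step the median added makes the miss larger, not smaller; the allowance is the greater distance from the median to an end of the span, so a step past the end nearer the median may still lie within it. The 62 steps counted include this step. With the geometries unchanged, a better level, ωB97M-V/def2-TZVP, gives this step a barrier of 74.9 kcal/mol.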